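We begin with what sits on the reacting atoms in the drawing: `CCc1ccc[c:5]([O:8]/[C:2](C)=[N:1]/C)c1>>CCc1ccc[c:5]([N:1](C)[C:2](C)=[O:8])c1`. C5 is a ring carbon, and the ring carries one other group, an ethyl group, meta to C5. On the left, C5 holds O8 and O8 is joined to C2. C2 carries a methyl group and a double bond to N1, and N1 carries a methyl group of its own. Going across, C5-N1 forms and C5-O8 breaks. O8-C2 rises to a double bond, and C2-N1 drops to a single bond. The step drawn here, read from left to right, is a Chapman rearrangement.

From the structures one would expect N1 to attack C5 across a ring of N1, C2, O8 and C5. The forecaster reasoned that the ethyl group should give that attack no help from its meta position. It argued that a ring without an electron-withdrawing group should make the attack costly. The forecaster pictured a path in two stages, attack and then departure. C5-N1 should build up at the start, and C5-O8 should lengthen only once that bond had developed. The transition state should lie roughly midway.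

Now we need our conventions on the board. What follows is electronic energy at B3LYP-D3(BJ)/def2-SVP in the gas phase wherever nothing else is named, with each barrier counted from the minimum at the reactant end of the path. The charges are IAO charges and the bond orders are of Wiberg's kind, in the IAO basis.

We look at C5-N1 and C5-O8: 2% into the stretch of the path in which the bonds change, the electronic energy at B3LYP-D3(BJ)/def2-SVP in the gas phase stands at 18.6 kcal/mol above the minimum at the reactant end of the path; C5-N1 is 2.23 Å long (bond order 0.06), C5-O8 is 1.43 Å long (0.92). Where does the transition state lie? The transition state comes at 44% of the stretch of the path in which the bonds change. We turn again to C5-N1 and C5-O8 at the saddle point: 44% into the stretch of the path in which the bonds change, the electronic energy at B3LYP-D3(BJ)/def2-SVP in the gas phase stands at 41.0 kcal/mol above the minimum at the reactant end of the path; C5-N1 is 1.83 Å long (bond order 0.51), C5-O8 is 1.71 Å long (0.57). The blind forecast that the transition state would be central holds: the two forming and breaking bonds have made 46% of their change in bond order at the transition state, on average: by that measure (under 40% early, over 60% late) it is central; where it lies on the way, in per cent of the stretch, is another measure.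

Do the two bonds change together or one after the other? The blind forecast that C5-N1 would change before C5-O8 along the path stays open: the calculation does not settle it. Taking each bond in turn, C5-N1 is half changed at 44% of the stretch of the path in which the bonds change, and C5-O8 is half changed at 48% of that stretch. As for the shape of the path, the blind forecast that the path would run in two stages does not hold: along the path the bonds change in one stage.

For the height of the barrier, the calculation gives a 41.2 kcal/mol barrier in electronic energy above the minimum at the reactant end of the path at ωB97M-V/def2-TZVP//B3LYP-D3(BJ)/def2-SVP in the gas phase. The path's own figure is a 41.0 kcal/mol barrier in electronic energy above the minimum at the reactant end of the path at B3LYP-D3(BJ)/def2-SVP in the gas phase. The blind forecast of 42.0 kcal/mol for the barrier in electronic energy above the minimum at the reactant end of the path at B3LYP-D3(BJ)/def2-SVP in the gas phase was 1.0 kcal/mol too high, which counts as a hit.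

At 44% of the stretch of the path in which the bonds change the path is not yet at its end: the energy there lies 59.6 kcal/mol above the minimum at the product end of the path. The step as a whole has a -18.6 kcal/mol reaction energy in electronic energy between the minima at the two ends of the path at B3LYP-D3(BJ)/def2-SVP in the gas phase.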